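Look at the groups on the reacting atoms in this reaction: `CN(C)C(=O)[C@@:7]12O[C@@H:4]([CH:5]=[CH:2]1)[C:1](C(F)(F)F)=[C:6]2C(F)(F)F>>CN(C)C(=O)[c:7]1o[cH:4][c:1](C(F)(F)F)[c:6]1C(F)(F)F.[CH:2]#[CH:5]`. The step drawn here, read from left to right, is a retro-Diels-Alder loss of an alkyne from a 7-oxanorbornadiene to a furan.

The reactant is a bridged bicycle. Its six carbons C7, C2, C5, C4, C1 and C6 form a six-membered ring, and a single oxygen atom spans that ring, bonded to C7 and to C4. These two carbons are the bridgeheads. C7 bears the dimethylamide group, attached through the carbonyl carbon, and has no hydrogen. C4 bears one hydrogen. Two carbon bridges run between the bridgeheads. In one, C2 is bonded to C7 and C5 to C4, with a double bond C5-C2; each of these two carbons bears one hydrogen and no other group. In the other, C6 is bonded to C7 and C1 to C4, with a double bond C6-C1; each of these two carbons bears a trifluoromethyl group. The dimethylamide group therefore stands on the bridgehead bonded to C6 and C2.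

The step as drawn breaks two single bonds, C7-C2 and C4-C5, and both belong to the bridge with the hydrogens. C5-C2 rises to a triple bond, and these two carbons leave as acetylene, each with its hydrogen. C7-C6 and C1-C4 each rise to a double bond, and C6-C1 drops to a single bond. What is new in the other product is a five-membered furan ring, closed by the oxygen atom that bridged the reactant, with the dimethylamide group on C7, hydrogen on C4, and the trifluoromethyl groups on C6 and C1.

Counted from the reactant at its lowest located minimum: electronic energies, gas phase, geometries from B3LYP-D3(BJ)/def2-SVP throughout. The barrier of this step: 36.6 kcal/mol at B3LYP-D3(BJ)/def2-SVP; 34.4 kcal/mol at B3LYP-D3(BJ)/def2-TZVP; the move, -2.2 kcal/mol. For that change the class's median is -1.6 kcal/mol over 193 steps computed alike; eight of ten lie between -2.4 kcal/mol and -1.2 kcal/mol; this step lies inside that span. What to allow for on a next step of this class computed alike: 0.8 kcal/mol around the barrier at B3LYP-D3(BJ)/def2-SVP with the class's median added, as in eight of ten or more of these steps. On this step itself 36.6 kcal/mol with the median added gives 35.0 kcal/mol, 0.6 kcal/mol from the 34.4 kcal/mol at B3LYP-D3(BJ)/def2-TZVP: within that allowance; with nothing added the two barriers lie 2.2 kcal/mol apart; this step is itself among the 193 steps counted.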